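Substituents flank the reacting atoms in `COC(=O)C[C:7]#[N+:3][S-:6].CS/[CH:9]=[CH:5]/C>>COC(=O)C[C:7]1=[N:3][S:6][C@@H:5](C)[C@@H:9]1SC`: C7 carries a methylene carbon that leads on to a methyl ester group, C9 carries a methylsulfanyl group through its sulfur, and C5 carries a methyl group. As drawn, from left to right, this step is a 1,3-dipolar cycloaddition of a nitrile sulfide to an alkene.

One molecule, `COC(=O)C[C:7]#[N+:3][S-:6]`, is an open chain that ends in the three atoms C7, N3 and S6. C7 is drawn with a triple bond to N3, and N3 is singly bonded to the terminal atom S6. N3 carries a formal positive charge and S6 a formal negative charge. The other molecule, `C/[CH:5]=[CH:9]/SC`, is an alkene with a double bond between C9 and C5. Each of these two carbons bears one hydrogen, and the methylsulfanyl group and the methyl group are drawn trans across the double bond.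

Two bonds form in the same step. C7-C9 joins the carbon end of the three-atom unit to the alkene carbon that bears sulfur, and S6-C5 joins the sulfur end to the alkene carbon that bears the methyl group. C7-N3, drawn as a triple bond in the reactant, is drawn as a double bond in the product, and C9-C5 drops to a single bond. No bond is drawn as breaking. The product, `COC(=O)C[C:7]1=[N:3][S:6][C@@H:5](C)[C@@H:9]1SC`, is a neutral molecule with a new five-membered ring, in which C5 and C9 are now saturated ring carbons, each still bearing its hydrogen and its substituent and each drawn with a defined configuration.

The geometries come from B3LYP-D3(BJ)/def2-SVP; the barriers, electronic energies in the gas phase, count from the separated molecules. This step's barrier is 2.4 kcal/mol at B3LYP-D3(BJ)/def2-SVP and 6.7 kcal/mol at B3LYP-D3(BJ)/def2-TZVP: it moves by +4.3 kcal/mol. Among the 453 steps of its class computed alike the median move is +3.0 kcal/mol; between +2.2 kcal/mol and +4.1 kcal/mol lie eight of ten: this step lies over the upper end of that span. The barrier at B3LYP-D3(BJ)/def2-SVP with the class's median added came within 1.1 kcal/mol of the barrier at B3LYP-D3(BJ)/def2-TZVP in eight of ten or more of these steps: allow for as much on a next step of the class. For this step the sum did not come within the allowance: 5.4 kcal/mol, 1.3 kcal/mol from its barrier at B3LYP-D3(BJ)/def2-TZVP.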